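The question is which bonds change in `CC(C)(C)[C:1]#[N+:2][S-:5].[CH:6]#[CH:7]>>CC(C)(C)[c:1]1[n:2][s:5][cH:7][cH:6]1` and how high the barrier of this step is.

The tert-butyl group sits on C1 of `CC(C)(C)[C:1]#[N+:2][S-:5]`. C1 carries no hydrogen: it is bonded to the quaternary carbon of that group and, by a triple bond, to N2. N2 bears a formal positive charge and is singly bonded to S5, which bears a formal negative charge and has no other neighbour. The three atoms C1, N2 and S5 thus make an open chain with two ends, C1 and S5.

The partner `[CH:6]#[CH:7]` has two carbons, C6 and C7, joined by a triple bond, and each of them carries one hydrogen atom and no other group. Its two ends are alike as drawn, so a single ring product arises.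

The product `CC(C)(C)[c:1]1[cH:6][cH:7][s:5][n:2]1` is a five-membered ring of three carbons, one nitrogen and one sulfur, neutral as drawn. Going round the ring from C1, the atoms run N2, S5, C7, C6 and back to C1. C6 therefore stands next to the carbon with the tert-butyl group, and C7 stands next to S5.

Two new bonds are needed: C1-C6 forms at the carbon end of the chain, and S5-C7 forms at the sulfur end. N2 stays bonded to S5 on both sides of the arrow, and the tert-butyl group stays on C1. C1-N2 is a triple bond on the left; in the ring, drawn with alternating bonds, it is a double bond, and C6-C7 likewise drops to a double bond. The formal charges on N2 and S5 are gone in the product.

How high is the barrier of this ring closure?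

Each number in a solvent rests on single points at the gas-phase geometries, in electronic energy at B3LYP-D3(BJ)/def2-SVP, and is set against the gas phase; the barrier is counted from the complex of the two partners; up to 0.5 kcal/mol counts as about the same.

For this step the calculation gives a barrier of 12.7 kcal/mol in the gas phase.

In acetonitrile the conductor-like model raises the barrier by 0.4 kcal/mol and SMD leaves it unchanged to the tenth of a kcal/mol: both count as about the same as in the gas phase.

In toluene the conductor-like model raises the barrier by 0.2 kcal/mol and SMD raises it by 0.2 kcal/mol: both count as about the same as in the gas phase.

The hydrogen atoms stay where they were drawn, one on C6 and one on C7.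

Acetonitrile and toluene leave the barrier about where the other does, 0.2 kcal/mol apart, both in the conductor-like model.

Charges are IAO charges.

The labelled atoms are, as drawn, C1, N2 and S5 of the open chain and the two ethyne carbons C6 and C7; C1-C6 and S5-C7 form at them, and C1-N2 and C6-C7 each drop to a double bond.

Signs aside, the labelled atoms bear about as much charge at the transition state as at the reactant end of the path.

Take 100 steps computed alike whose labelled atoms bear about as much charge, signs aside, at the transition state: acetonitrile in the conductor-like model lowers the barrier in 51 of them, leaves it about the same in 33 and raises it in 16; this step is among the 33 with about the same barrier; in SMD acetonitrile leaves this step's barrier about the same.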